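We begin with what the forecaster has in front of it: the two structures, the bonds that change, the level and the medium, and nothing from the calculation itself. On the board, partner A is `N[CH2:1][OH:5]`, which bears C1, O5, H5 and H1, and partner B is `C=C[N:4]=[CH2:3]`, which bears C3 and N4. On partner A, C1 carries H1, the amino group and O5, and O5 carries H5. On partner B, N4 is doubly bonded to C3 and also carries the vinyl group. We draw the arrows: H5 moves to C3 and H1 moves to N4, so O5-H5 and C1-H1 break while H5-C3 and H1-N4 form. C1-O5 rises to a double bond, and C3-N4 drops to a single bond. The reacting atoms form a ring of six atoms at the transition state.

The forecaster pictured both hydrogens moving in one concerted group transfer. It reasoned that the pairing ran against polarity, with protic H5 landing on carbon and hydride-like H1 landing on nitrogen. It argued that such a transfer would demand heavy bond reorganization. The forecaster inferred its barrier from that demand. The forecaster thought carbon would be the poorer acceptor of a protic hydrogen. It expected H5-C3 to develop later and to be the longer forming bond. It expected H1-N4 to be somewhat more advanced. The forecaster expected a clearly exothermic step that would pull the transition state toward the reactant side. It reasoned that the synchronous nature of the cyclic transfer would balance that pull. The forecaster concluded that the transition state would be central.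

Now we turn to the calculation, and to energies. Energies are given in electronic energy at M06-2X/def2-TZVP//B3LYP-D3(BJ)/def2-SVP in the gas phase, unless something else is named, and a barrier is counted from the separated molecules. The climb to the transition state comes out as a barrier in electronic energy above the separated molecules at B3LYP-D3(BJ)/def2-SVP in the gas phase that comes to 32.8 kcal/mol. Next comes a barrier in electronic energy above the separated molecules at M06-2X/def2-TZVP//B3LYP-D3(BJ)/def2-SVP in the gas phase that comes to 44.7 kcal/mol. The blind forecast of 32.0 kcal/mol for the barrier in electronic energy above the separated molecules at M06-2X/def2-TZVP//B3LYP-D3(BJ)/def2-SVP in the gas phase lies 12.7 kcal/mol under the calculated value.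

How is that climb shared between the two molecules? The 36.1 kcal/mol of electronic energy to distort partner A, the 11.4 kcal/mol of electronic energy to distort partner B and the electronic interaction energy of -14.7 kcal/mol between them add up to the barrier of 32.8 kcal/mol in electronic energy above the separated molecules at B3LYP-D3(BJ)/def2-SVP in the gas phase. The electronic distortion energy of partner A at B3LYP-D3(BJ)/def2-SVP in the gas phase, 36.1 kcal/mol, is larger than that of partner B, 11.4 kcal/mol. Between the two ends of the step, we write down a reaction energy in electronic energy between the separate, relaxed molecules of the two sides at M06-2X/def2-TZVP//B3LYP-D3(BJ)/def2-SVP in the gas phase that comes to -26.5 kcal/mol.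

Let us look across at the frontier orbitals, where the gap from the HOMO of partner A to the LUMO of partner B at B3LYP-D3(BJ)/def2-SVP, 5.4 eV, is smaller than the gap from the HOMO of partner B to the LUMO of partner A at B3LYP-D3(BJ)/def2-SVP, 8.4 eV. We need one convention for what comes next: by bond order is meant the Wiberg bond order in the IAO basis, by charge the IAO charge, at B3LYP-D3(BJ)/def2-SVP. Charge crosses between the molecules, and partner A has given up 0.21 e of charge at the transition state, while partner B has taken up 0.21 e of charge at the transition state. On the receiving side we set C3 with a charge of -0.10 e at the reactant end of the path beside C3 with a charge of -0.30 e at the transition state.

Now the ring itself, starting with the hydrogen on its way to C3. The optimised structure has H5-C3 measuring 1.51 Å. The forecast of 1.45 Å for H5-C3 is 0.06 Å shorter than the calculated value and counts as a hit. Over at nitrogen, we find H1-N4 measuring 1.29 Å. The forecast of 1.35 Å for H1-N4 is 0.06 Å longer than the calculated value and counts as a hit.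

For the bond at oxygen, we compare O5-H5 measuring 0.97 Å at the reactant end of the path with O5-H5 measuring 1.11 Å at the transition state. For the bond at C1, we compare C1-H1 measuring 1.11 Å at the reactant end of the path with C1-H1 measuring 1.33 Å at the transition state. The two heavy-atom bonds of the ring show a C1-O5 bond order of 1.20 and a C3-N4 bond order of 1.35.

How far has each hydrogen transfer come? Along the path the bonds change in one stage. H1-N4 has made 51% of its change in bond order at the transition state, and H5-C3 has made 33% of its change in bond order. C1-H1 has made 51% of its change in bond order, and O5-H5 has made 32% of its change in bond order. The four forming and breaking bonds have made 42% of their change in bond order on average. The blind forecast that the transition state would be central holds: this is a central transition state.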